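The bonds to make and break are named by the atom labels of this reaction: `[BH3-:7][NH3+:8].C/[N:1]=[CH:9]/c1ccoc1>>[BH2:7][NH2:8].C[NH:1][CH2:9]c1ccoc1`. The step drawn here, read from left to right, is a transfer of two hydrogens from an amine borane to an imine. H8-N1 and H7-C9 have to be made, and H8-N8 and B7-H7 have to be broken. The amine borane `[BH3-:7][NH3+:8]` is a unit of boron and nitrogen with a formal charge on each atom. B7 has the negative charge and carries three hydrogens, H7 among them; N8 has the positive charge and carries three hydrogens, H8 among them. The imine `C/[N:1]=[CH:9]/c1ccoc1` has a double bond between N1 and C9. N1 bears a methyl group, and C9 bears one hydrogen and a five-membered furan ring, attached through a ring carbon that is not bonded to the ring oxygen. H8 arrives at N1 and H7 at C9, and C9-N1 drops to a single bond. In the amine `C[NH:1][CH2:9]c1ccoc1`, C9 is a methylene carbon between N1 and the ring. B7 and N8 carry two hydrogens each and no formal charge in `BN`. The barriers told here are electronic energies, all at B3LYP-D3(BJ)/def2-SVP; barriers are heights above the separated molecules; nothing was optimised in a solvent model: the gas-phase geometries are kept, and the energy in such a model is computed on them as they are. This step has a barrier of 7.0 kcal/mol in the gas phase and one of 12.6 kcal/mol in a conductor-like polarizable continuum model of toluene: the change of medium shifts the barrier by +5.6 kcal/mol. Among the steps counted for the class, 117 in all, this change of medium moves the barrier by +5.2 kcal/mol in the median; +3.7 kcal/mol to +6.1 kcal/mol covers eight of ten steps; this step is one of the counted; it lies within that span. Should a further step of the class come up, add 5.2 kcal/mol to the value in the gas phase, and the result estimates that step's barrier in the conductor-like model of toluene; that estimate has a margin of 1.5 kcal/mol, the span's greatest distance from the median; the margin is as wide as the shift scatters in the class and says nothing of a model's accuracy. Worked through for this step, 7.0 kcal/mol plus 5.2 kcal/mol equals 12.2 kcal/mol, and the calculation in the conductor-like model of toluene has 12.6 kcal/mol, so that 0.4 kcal/mol lies between the two, inside the margin; with nothing added the gap would be 5.6 kcal/mol. On the same geometries the more reliable ωB97M-V/def2-TZVP gives this step a gas-phase barrier of 14.0 kcal/mol.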